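`C[C@@H:5]([CH3:3])[Se@@:1](c1ccc(F)cc1)=[O:7]`

On the selenium atom Se1 of `C[C@@H:5]([CH3:3])[Se@@:1](c1ccc(F)cc1)=[O:7]` sit three groups: an oxygen atom, O7, drawn with a double bond; a para-fluorophenyl ring; and an isopropyl group, joined through its central carbon C5. C5 bears one hydrogen and two methyl groups. One of these methyl groups is labelled: its carbon is C3, and one of its three hydrogens is H3. The other methyl group carries no label, and the fluorine on the ring stands para to Se1. The reaction as drawn is `C[C@@H:5]([CH3:3])[Se@@:1](c1ccc(F)cc1)=[O:7]>>C[CH:5]=[CH2:3].Fc1ccc([Se:1][OH:7])cc1`. The step drawn here, read from left to right, is a selenoxide syn elimination.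

One molecule stands on the left and two on the right. Two bonds break: H3-C3, which takes H3 off the methyl group, and C5-Se1, which parts the isopropyl carbons from selenium. One new bond forms, H3-O7, which places the hydrogen on the oxygen attached to selenium. C3-C5, a single bond on the left, rises to a double bond. The selenium-oxygen bond, drawn double on the left, is drawn single on the right. The bond from selenium to the aryl ring is unchanged as drawn, and the unlabelled methyl group stays on C5.

The products are `[CH2:3]=[CH:5]C` and `[OH:7][Se:1]c1ccc(F)cc1`: propene, whose new double bond joins C5, now bearing the methyl group and one hydrogen, to C3, now bearing two hydrogens; and the selenenic acid, in which Se1 bears the fluorophenyl ring and O7, and O7 now bears the former H3.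

Electronic energies in the gas phase, barriers from the reactant at its lowest located minimum; both levels on geometries from B3LYP-D3(BJ)/def2-SVP. The barrier of this step: 16.6 kcal/mol at B3LYP/def2-SVP; 17.9 kcal/mol at B3LYP-D3(BJ)/def2-SVP; the move, +1.3 kcal/mol. The class's own record, 35 steps computed alike: a median move of +0.6 kcal/mol, eight of ten from -0.1 kcal/mol to +0.9 kcal/mol: this step lies over the upper end of that span. For a next step of this class computed alike: add the class's median to the barrier at B3LYP/def2-SVP and allow for 0.7 kcal/mol: in eight of ten or more of these steps the sum lay that near the barrier at B3LYP-D3(BJ)/def2-SVP. On this step itself 16.6 kcal/mol with the median added gives 17.2 kcal/mol, 0.7 kcal/mol from the 17.9 kcal/mol at B3LYP-D3(BJ)/def2-SVP: within that allowance; that allowance is the span's longer side: a step can lie beyond the nearer end of the span and within the allowance; taken as it is, the barrier at B3LYP/def2-SVP misses that at B3LYP-D3(BJ)/def2-SVP by 1.3 kcal/mol; this step is one of the 35 steps counted. B3LYP-D3(BJ)/def2-SVP puts this step's barrier too low: on the same geometries ωB97M-V/def2-TZVP gives 25.8 kcal/mol.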